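Start with what the drawing shows. `CC(=O)N(C)[C@H:1]1[CH2:7][O:5][C:3]1=O` is a four-membered ring of C1, C7, O5 and C3. C3 carries the carbonyl oxygen and is joined to O5, and C7 is a methylene group between C1 and O5. C1 holds one hydrogen and a nitrogen, and that nitrogen bears a methyl group and an acetyl group. So an amide nitrogen sits directly on one reacting atom, and a carbonyl oxygen sits on another. The products are `CC(=O)N(C)[CH:1]=[C:3]=O` and `[CH2:7]=[O:5]`. To reach them, C1-C7 breaks, O5-C3 breaks, C1-C3 rises to a double bond and C7-O5 rises to a double bond.

What has to be known before any number is trusted? The origin of the geometries comes first: the saddle point and the minima on both sides were optimised at B3LYP-D3(BJ)/def2-SVP, and every other level here is a single point on those geometries. Three questions are open. How high is the barrier, what does the whole step cost, and how far does each number differ from level to level?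

Energies are given in electronic energy at B3LYP-D3(BJ)/def2-SVP in the gas phase, unless something else is named, and a barrier is counted from the minimum at the reactant end of the path. For the climb out of the ring, the calculation gives a barrier in electronic energy above the minimum at the reactant end of the path at B3LYP-D3(BJ)/def2-SVP in the gas phase that comes to 49.5 kcal/mol. The whole step comes with a reaction energy in electronic energy between the minima at the two ends of the path at B3LYP-D3(BJ)/def2-SVP in the gas phase that comes to 33.7 kcal/mol.

What happens if only the basis set changes? On those geometries the answer is a barrier in electronic energy above the minimum at the reactant end of the path at B3LYP-D3(BJ)/6-31G(d)//B3LYP-D3(BJ)/def2-SVP in the gas phase that comes to 50.1 kcal/mol. For the whole step there is a reaction energy in electronic energy between the minima at the two ends of the path at B3LYP-D3(BJ)/6-31G(d)//B3LYP-D3(BJ)/def2-SVP in the gas phase that comes to 34.7 kcal/mol. How large is the shift in the barrier? Going from B3LYP-D3(BJ)/def2-SVP to B3LYP-D3(BJ)/6-31G(d)//B3LYP-D3(BJ)/def2-SVP, in electronic energy in the gas phase, moves the barrier, counted from the minimum at the reactant end of the path, by 0.6 kcal/mol, which counts as about the same.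

What if the functional and the basis set both change? On the same geometries the next level brings a barrier in electronic energy above the minimum at the reactant end of the path at M06-2X/def2-TZVP//B3LYP-D3(BJ)/def2-SVP in the gas phase that comes to 56.2 kcal/mol. Beside it stands a reaction energy in electronic energy between the minima at the two ends of the path at M06-2X/def2-TZVP//B3LYP-D3(BJ)/def2-SVP in the gas phase that comes to 35.5 kcal/mol. The sceptic still wants the shift stated: going from B3LYP-D3(BJ)/def2-SVP to M06-2X/def2-TZVP//B3LYP-D3(BJ)/def2-SVP, in electronic energy in the gas phase, raises the barrier, counted from the minimum at the reactant end of the path, by 6.7 kcal/mol.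

One further functional on the same basis set needs the same three answers. The barrier here is a barrier in electronic energy above the minimum at the reactant end of the path at PBE0-D3(BJ)/def2-TZVP//B3LYP-D3(BJ)/def2-SVP in the gas phase that comes to 54.8 kcal/mol. The step itself has a reaction energy in electronic energy between the minima at the two ends of the path at PBE0-D3(BJ)/def2-TZVP//B3LYP-D3(BJ)/def2-SVP in the gas phase that comes to 40.5 kcal/mol. Measured against the starting level, going from B3LYP-D3(BJ)/def2-SVP to PBE0-D3(BJ)/def2-TZVP//B3LYP-D3(BJ)/def2-SVP, in electronic energy in the gas phase, raises the barrier, counted from the minimum at the reactant end of the path, by 5.3 kcal/mol.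

Another functional on that basis set remains to be checked. On those geometries it yields a barrier in electronic energy above the minimum at the reactant end of the path at ωB97M-V/def2-TZVP//B3LYP-D3(BJ)/def2-SVP in the gas phase that comes to 57.2 kcal/mol. The ends of the path are separated by a reaction energy in electronic energy between the minima at the two ends of the path at ωB97M-V/def2-TZVP//B3LYP-D3(BJ)/def2-SVP in the gas phase that comes to 36.3 kcal/mol. And the shift? Going from B3LYP-D3(BJ)/def2-SVP to ωB97M-V/def2-TZVP//B3LYP-D3(BJ)/def2-SVP, in electronic energy in the gas phase, raises the barrier, counted from the minimum at the reactant end of the path, by 7.7 kcal/mol.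

The last level uses a functional of a related name and a basis set from another family. On the same geometries it delivers a barrier in electronic energy above the minimum at the reactant end of the path at ωB97X-D/6-311+G(d,p)//B3LYP-D3(BJ)/def2-SVP in the gas phase that comes to 57.8 kcal/mol. For the whole step it has a reaction energy in electronic energy between the minima at the two ends of the path at ωB97X-D/6-311+G(d,p)//B3LYP-D3(BJ)/def2-SVP in the gas phase that comes to 36.3 kcal/mol. One question remains, the size of this final shift: going from B3LYP-D3(BJ)/def2-SVP to ωB97X-D/6-311+G(d,p)//B3LYP-D3(BJ)/def2-SVP, in electronic energy in the gas phase, raises the barrier, counted from the minimum at the reactant end of the path, by 8.3 kcal/mol.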